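`Brc1c[cH:1][c:7](-[n:3]2[c:2]3[n:10]cccc3cc([c:5]2=[O:4])C(Nc2ccc(Oc3c4cc[nH]c4ncc3)c(F)c2)=O)[c:8](c1)[F:9]`

The part that moves is the aryl ring on N3, carrying bromine and fluorine, which turns about N3-C7 against the fused core.

`Brc1c[cH:1][c:7](-[n:3]2[c:2]3[n:10]cccc3cc([c:5]2=[O:4])C(Nc2ccc(Oc3c4cc[nH]c4ncc3)c(F)c2)=O)[c:8](c1)[F:9]`

N3 sits in that fused core, bonded to C2 and C5 as well as C7, and the long amide arm on the far side of the core takes no part in the motion. The motion is the passage of two joined aromatic rings through one plane. Around N3-C7, C8 bears a fluorine, C1 bears a hydrogen, C2 belongs to a fused ring and C5 bears a carbonyl oxygen. Going through the plane brings C2 past C1 and C5 past C8. The neural network potential OrbMol v2 produced the geometries and energies.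

The forecaster read the ring on N3 as flanked by unlike neighbours: the carbonyl C5 with O4 on one edge and, on the other, the fusion carbon C2, which offered only N10 and its lone pair. The forecaster judged that the rings began far from coplanar, since a flat arrangement crowded both edges and the conjugation across a nitrogen of this amide type was weak. H1 was thought to lean towards the lone pair of N10 with a mild attraction, and with only a single real ortho substituent the forecaster settled on a slight tilt away from perpendicular. In the flat form, F9 pressed against O4 looked like the worst pairing, two electron-rich atoms meeting well inside their contact distance, while H1 beside N10 seemed to cost little. The forecaster took the passage of a plain aryl ring through the plane as a base cost and added a further charge for fluorine against oxygen, partly relieved by splaying the angles at N3 and C7 and by some out-of-plane bending. That sum became the committed barrier.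

Here is what the calculation gave. The measure is gas-phase electronic energy, from the starting form, unless noted. The path from the drawn form to its twin carries a barrier of 25.8 kcal/mol in electronic energy. The path began from one initial conformer. The guess for the barrier in electronic energy, 13.0 kcal/mol, turned out 12.8 kcal/mol too low. The companion figure is a barrier of 26.7 kcal/mol in free energy at 298 K, Grimme's treatment of low modes. The end minus the start comes to 0.0 kcal/mol in electronic energy, and the two count as level. The free energy of the step at 298 K comes to -0.1 kcal/mol. The potential mimics ωB97M-V with def2-TZVPD.

Now for the shape along the way, with both edges of the ring in view as it turns. The twist of one ring against the other reads 11° at the top of the barrier, against about 85° in the starting form and about 90° in the final form. The guess for the twist at the start, 75°, lay about 10° too narrow. The dihedral angle C2-N3-C7-C8 measures 172° at the top of the barrier. Where C2 passes C1, N10···H1 closes to 2.19 Å at the top of the barrier, and on the edge where C5 faces C8, the closest contact at the top of the barrier is O4···F9 at 2.41 Å. N3-C7 reads 1.44 Å at the top of the barrier, against 1.43 Å in the starting form and 1.43 Å in the final form. In the starting form the angle N3-C7-C1 is 121°, at the top of the barrier 119°, in the final form 121°. A second flat form, C2 beside C8, was left out.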